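`C/[N:3]=[C:9](\C)[C:5](=O)[O:2]N`

Let us look at what sits on the reacting atoms. N3 carries a methyl group and is double-bonded to C9. C9 carries a second methyl group and is joined to C5. C5 is a carbonyl carbon, and it also holds O2, which bears an amino group. The reaction as drawn is `C/[N:3]=[C:9](\C)[C:5](=O)[O:2]N>>C[N:3]1[C:5](=O)[C:9]1(C)[O:2]N`. On the right-hand side N3, C5 and C9 make a three-membered ring, the carbonyl stays on C5, and O2 with its amino group now sits on C9, beside the methyl group there. Nothing leaves and nothing comes in: one molecule goes to one molecule. C5-N3 forms, C9-O2 forms, C5-O2 breaks, and C9-N3 drops to a single bond. At the transition state the reacting atoms form a ring of four atoms.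

From the structures one would expect N3 to be the nucleophile and C5 the carbon it attacks. The forecaster reasoned that C5-N3 would close as the opening event and leave C9 electron-poor. It reasoned that O2 would let go of C5 and swing over to C9 only then. The path should thus run in two stages, with C5-N3 changing before the oxygen transfer. The forecaster assumed that the product would lie above the reactant by a wide margin. The forecaster inferred that the transition state would therefore be late. Breaking C5-O2 while building a three-membered ring should set the height of the barrier.

Now we turn to the calculation. Energies are given in electronic energy at B3LYP-D3(BJ)/def2-SVP in the gas phase, unless something else is named, and a barrier is counted from the minimum at the reactant end of the path. Also, the bond orders are of Wiberg's kind, in the IAO basis.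

Put a finger on C5, N3 and O2, and the calculation reports that at 25% of the stretch of the path in which the bonds change the electronic energy at B3LYP-D3(BJ)/def2-SVP in the gas phase is 25.2 kcal/mol above the minimum at the reactant end of the path, with C5-N3 at 2.21 Å (bond order 0.07), C9-O2 at 2.27 Å (0.05), C5-O2 at 1.41 Å (0.90). We stay with the same three bonds, C5-N3, C9-O2 and C5-O2, and in the calculation at 75% of that stretch the energy is 73.8 kcal/mol, with C5-N3 at 1.68 Å (bond order 0.56), C9-O2 at 1.98 Å (0.30), C5-O2 at 1.85 Å (0.36). At 75% of that stretch the path is not yet at its end: the energy there lies 45.5 kcal/mol above the minimum at the product end of the path. The step carries a reaction energy in electronic energy between the minima at the two ends of the path at B3LYP-D3(BJ)/def2-SVP in the gas phase that comes to 28.3 kcal/mol.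

Where does the transition state lie? The transition state lies at 76% of the stretch of the path in which the bonds change. The blind forecast that the transition state would be late does not hold: judged by how far the bond changes have come, the transition state is central.

How do C5-O2 and C9-O2 stand there? C5-O2 is further along than C9-O2 at the transition state.

How high is the saddle point? The calculation finds a barrier in electronic energy above the minimum at the reactant end of the path at B3LYP-D3(BJ)/def2-SVP in the gas phase that comes to 74.1 kcal/mol. Beside it stands a barrier in electronic energy above the minimum at the reactant end of the path at ωB97M-V/def2-TZVP//B3LYP-D3(BJ)/def2-SVP in the gas phase that comes to 76.7 kcal/mol. As to that height, the blind forecast of 45.0 kcal/mol for the barrier in electronic energy above the minimum at the reactant end of the path at B3LYP-D3(BJ)/def2-SVP in the gas phase came out 29.1 kcal/mol too low.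

Do the bonds change together or one after the other? The blind forecast that the path would run in two stages does not hold: along the path the bonds change in one stage. The sequence: the forecast that C5-N3 would change before C9-O2 along the path has the numbers leaning for it: they put C5-N3 ahead, though not by enough on every measure for a firm call.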